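`O=C(C(F)(F)F)[C@@H:1]1[CH2:9][C@@H:4]2[CH:5]=[CH:8][C@H:3]1[CH:11]=[CH:6]2>>O=C(C(F)(F)F)[CH:1]=[CH2:9].[cH:4]1[cH:5][cH:8][cH:3][cH:11][cH:6]1`

`Fc1ccccc1[C@H:1]1[CH2:9][C@H:4]2[CH:5]=[CH:8][C@@H:3]1[CH:11]=[CH:6]2>>Fc1ccccc1[CH:1]=[CH2:9].[cH:4]1[cH:5][cH:8][cH:3][cH:11][cH:6]1`

Read from left to right, both reactions drawn here are of one class: each is a retro-Diels-Alder loss of an alkene from a bicyclooctadiene to an arene.

The trifluoroacetyl member and the 2-fluorophenyl member share one skeleton and one set of drawn bond changes. In each, the bridgehead carbons C3 and C4 are linked by three bridges: the alkene bridge C5-C8, the alkene bridge C11-C6, and the saturated bridge through C1 and C9. In that saturated bridge, C9 is a methylene carbon and C1 bears one hydrogen and the substituent; C1 is bonded to C3, and C9 to C4. As drawn, the reaction breaks two bonds, C4-C9 and C3-C1, and no bond forms between atoms that were unconnected. C1-C9 rises to a double bond. The atoms C3, C8, C5, C4, C6 and C11 stay in one ring, which is drawn as benzene on the right.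

The one group that is changed is the substituent on C1, an atom that loses its bond to C3 and ends in the double bond to C9. In the trifluoroacetyl member, C1 carries a carbonyl carbon, which bears a trifluoromethyl group. In the 2-fluorophenyl member, C1 carries a benzene ring, with fluorine on the ring carbon next to the point of attachment. Benzene is one product of both reactions. The other is the alkene C1-C9 with the group still on C1: a vinyl ketone with a trifluoromethyl group from the trifluoroacetyl member, and a fluorinated styrene from the 2-fluorophenyl member.

The kind of energy and the medium stay the same throughout: electronic energy, in the gas phase; two barriers that lie 1.0 kcal/mol or less apart count as too close to call; either member's barrier starts from the reactant at its lowest located minimum; one set of geometries, from B3LYP-D3(BJ)/def2-SVP, serves both levels.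

At M06-2X/def2-TZVP, the trifluoroacetyl member has a barrier of 23.4 kcal/mol and the 2-fluorophenyl member one of 27.8 kcal/mol: the trifluoroacetyl member has the lower one, by 4.4 kcal/mol.

The trifluoroacetyl member's barrier stands at 26.8 kcal/mol and the 2-fluorophenyl member's at 31.5 kcal/mol at ωB97M-V/def2-TZVP: the two lie 4.7 kcal/mol apart, and the trifluoroacetyl member has the lower barrier.

The trifluoroacetyl member's barrier moves by +3.4 kcal/mol from M06-2X/def2-TZVP to ωB97M-V/def2-TZVP, the 2-fluorophenyl member's by +3.7 kcal/mol: the gap (the 2-fluorophenyl member's barrier less the trifluoroacetyl member's) goes from +4.4 kcal/mol to +4.7 kcal/mol and so moves by 0.3 kcal/mol.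

For the 86 pairs counted in this class, which 83 reactions make up, the same change of level moves a barrier by 3.2 kcal/mol in the median and a pair's gap by 0.1 kcal/mol, sizes without sign; eight of ten gaps move by 0.3 kcal/mol or less; among the 38 pairs with a called gap at M06-2X/def2-TZVP the order is the same at ωB97M-V/def2-TZVP for 35, the other way round for none and too close to call for 3; the count holds this pair too.

For a further pair of this class, the gap at ωB97M-V/def2-TZVP is usually found within 0.3 kcal/mol of the gap at M06-2X/def2-TZVP; the barriers themselves move at least twice as far: 3.2 kcal/mol in the median against 0.1 kcal/mol; the 0.3 kcal/mol comes from the spread of the gaps' moves and holds nothing of the error of either level.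

For this pair the gap's move is 0.3 kcal/mol: within the 0.3 kcal/mol of eight in ten; and the order stands: the lower barrier is the trifluoroacetyl member's at M06-2X/def2-TZVP and at ωB97M-V/def2-TZVP.

How often such an estimate holds was counted on some computed cases of the class; for further cases it may hold less often.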